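`C#C[N+:9](C)([O-:8])[CH3:1]`

Look at the nitrogen N9 and you find four groups on it: the oxygen O8, the methyl carbon C1, a second methyl group and an ethynyl group, all in the step as drawn, `C#C[N+:9](C)([O-:8])[CH3:1]>>C#C[N:9](C)[O:8][CH3:1]`. In this step a carbon-oxygen bond forms and a carbon-nitrogen bond breaks; the steps of its class, steps that start from one molecule, taken from a public data set and computed anew, all share this pattern of bonds between the same elements. Of a structure only the changing bonds, and which of them have an atom in common, decide on membership; 10 non-hydrogen atoms is the largest member's size.

What is the reactant, then? It is an amine oxide, `C#C[N+:9](C)([CH3:1])[O-:8]`, and you can read its formal charges straight from the drawing: N9 bears a plus, O8 a minus. O8 has one bonded partner, N9. The ethynyl group is bonded to N9 through one end of its carbon-carbon triple bond, and the far end of that triple bond carries a hydrogen. What does C1 carry? Three hydrogens, and its one bond to a heavy atom goes to N9. Where do C1 and O8 stand relative to each other in the drawing? Each is bonded to N9, and N9 is the atom between them. Which bonds change? Two of them: C1-O8 forms, and C1-N9 breaks. The methyl group C1 has changed partner, from nitrogen to oxygen, and one molecule does all of this alone. What is new in the product, `C#C[N:9](C)[O:8][CH3:1]`? It has the bond C1-O8, O8 now bears a methyl group, N9 now bears three groups, and the formal charges are gone.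

Both barriers count from the minimum at the reactant end of the path, at B3LYP-D3(BJ)/def2-SVP, with geometries and harmonic frequencies of that level, as an ideal gas at 298.15 K and 1 atm; in this class one molecule passes through the saddle point. To the electronic barrier are added the changes in zero-point energy and thermal enthalpy and the entropy term, which is minus the temperature times the change in entropy. This step's barrier is 48.7 kcal/mol in electronic energy and 46.0 kcal/mol in free energy: a correction of -2.7 kcal/mol. A lone molecule gives up neither its translation nor much of its rotation on the way up, so the entropy term stays small: -0.8 kcal/mol. In the 137 steps counted for this class the median correction is -2.3 kcal/mol, four in five from -3.4 kcal/mol to -0.6 kcal/mol; this step's correction lies inside that range. A margin of 1.7 kcal/mol around the electronic barrier less 2.3 kcal/mol took in at least four in five of these steps: keep it for a further step. The rule's answer for this step is 46.4 kcal/mol, the calculated barrier 46.0 kcal/mol; they part by 0.4 kcal/mol: inside the margin.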